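How high is the barrier for opening this ring, and what does its transition state look like?

Seeing `C=C[C@@H:2]1[CH-:4][N@+:6]1(C)N(C)N>>C=C/[CH:2]=[CH:4]\[N:6](C)N(C)N`, the forecaster reasoned that this was the opening of a three-membered ring with a formal charge on each of two neighbouring atoms. Let us take the drawing slowly, atom by atom, before following that thought any further. N6, C2 and C4 make up the ring. N6 carries the formal positive charge, a methyl group and a hydrazinyl group. C4 carries the formal negative charge, and C2 bears the vinyl group. On the product side the N6-C2 bond is lost and C4-C2 rises to a double bond. Both formal charges are gone, and the chain that remains is neutral.

From there the forecaster argued that three effects would pull the same way: the loss of both charges, the opening of the ring, and a conjugation extended from the vinyl group into the nitrogen lone pair. The forecaster thought that the vinyl group on C2 would help the new double bond develop. It reasoned that the hydrazinyl group on N6 would not resist the departure of positive charge, and that the methyl group would play no part. The forecaster judged that the carbanion at C4 would need little distortion before its electron pair moved. The forecaster concluded that a step this strongly downhill should have a low barrier. The transition state should therefore be early and should look like the reactant, and N6-C2 should be stretched only moderately at that point.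

Now we can set the calculation against all of this, one question at a time. Energies come first, and one convention goes with them: unless something else is named, an energy here is an electronic energy at M06-2X/def2-TZVP on geometries from B3LYP-D3(BJ)/def2-SVP in the gas phase, and a barrier is counted from the minimum at the reactant end of the path. The path has a single stage. For opening this ring the calculation arrives at a barrier of 19.7 kcal/mol in electronic energy above the minimum at the reactant end of the path at M06-2X/def2-TZVP//B3LYP-D3(BJ)/def2-SVP in the gas phase. The blind forecast of 7.0 kcal/mol for the barrier in electronic energy above the minimum at the reactant end of the path at M06-2X/def2-TZVP//B3LYP-D3(BJ)/def2-SVP in the gas phase was 12.7 kcal/mol too low. Across the step as a whole there is a -57.7 kcal/mol reaction energy in electronic energy between the minima at the two ends of the path at M06-2X/def2-TZVP//B3LYP-D3(BJ)/def2-SVP in the gas phase.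

Next comes the bond that breaks. The optimised structures have N6-C2 measuring 1.50 Å at the reactant end of the path, and then N6-C2 measuring 1.83 Å at the transition state. The forecast of 1.95 Å for N6-C2 was 0.12 Å too long, which counts as a hit.

Two further terms come in at this point: by bond order is meant the Wiberg bond order in the IAO basis, by charge the IAO charge, at B3LYP-D3(BJ)/def2-SVP. The calculation assigns a charge of -0.02 e on C2 at the reactant end of the path, and then a charge of 0.03 e on C2 at the transition state. Beside these stand a charge of 0.11 e on N6 at the reactant end of the path and a charge of 0.02 e on N6 at the transition state. The three bonds in play show a bond order of 0.51 for N6-C2, a bond order of 1.22 for C4-C2 and a bond order of 0.98 for N6-C4. N6-C2 has covered 47% of the way to its product bond order. As for the position along the path, the blind forecast that the transition state would be early does not hold: this is a central transition state.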